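`c1cc[c:1]2[c:5](c1)[C@H:9](c1ncco1)[CH2:4]2>>c1cc[c:1](=[CH2:4])/[c:5](=[CH:9]/c2ncco2)c1`

`c1cc[c:1]2[c:5](c1)[C@@H:9](c1ccncc1)[CH2:4]2>>c1cc[c:1](=[CH2:4])/[c:5](=[CH:9]/c2ccncc2)c1`

The two reactions shown share their class: either one, taken from left to right as drawn, is an electrocyclic ring opening of a cyclobutene.

The single change between the two structures is the group on C9: the oxazol-2-yl member has an oxazol-2-yl ring there, and the 4-pyridyl member has a 4-pyridyl ring. Now the drawing, for both members at once. The left-hand side is one molecule, a benzene ring fused at C1 and C5 to a four-membered ring made of C1, C5, C9 and C4. C4 is a methylene carbon, and C9 carries one hydrogen plus the group. The right-hand side is also one molecule, with the four-membered ring gone: a six-membered ring with a methylene end on C1 and the group-bearing carbon C9 on C5, each joined by an exocyclic double bond. C4-C9 breaks. C4-C1 rises to a double bond, and so does C5-C9. C5-C1 drops to a single bond. No atom pair is newly joined. Note for later: the group sits directly on C9, an atom whose bonds change, on both sides. On the left, C9 ties it to C5 and C4; on the right, it hangs on the end of the C5-C9 double bond.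

Neither the level nor the medium changes: each number is a reaction energy at B3LYP-D3(BJ)/def2-SVP in the gas phase; either member's reaction energy is a difference between the reactant and the product, each at its lowest located minimum: right-hand side less left-hand side; lower means more negative or less positive, and a lower member is named only where the two differ by more than 1.0 kcal/mol; the same structures, optimised at B3LYP-D3(BJ)/def2-SVP, are used for both kinds of energy, and the harmonic frequencies come from that level; in the free energies the temperature is 298.15 K and each molecule is an ideal gas at 1 atm. The oxazol-2-yl member's reaction energy in electronic energy amounts to 6.9 kcal/mol, the 4-pyridyl member's to 12.0 kcal/mol; the two differ by 5.1 kcal/mol, with the oxazol-2-yl member the lower. Taken in free energy, the reaction energy is 5.4 kcal/mol in the oxazol-2-yl member's case and 10.7 kcal/mol in the 4-pyridyl member's, so that the oxazol-2-yl member lies 5.3 kcal/mol lower. The difference, the 4-pyridyl member's reaction energy less the oxazol-2-yl member's, is itself a reaction energy: that of a formal exchange, the 4-pyridyl member's reaction run forwards and the oxazol-2-yl member's run backwards. From electronic energy to free energy, -1.5 kcal/mol is the shift of the oxazol-2-yl member's reaction energy and -1.3 kcal/mol that of the 4-pyridyl member's: the difference goes from +5.1 kcal/mol to +5.3 kcal/mol, a change of 0.2 kcal/mol. The count for this class covers 177 pairs built from 120 reactions: this change of the kind of energy shifts a reaction energy by 1.2 kcal/mol and the difference within a pair by 0.4 kcal/mol, median sizes; in eight pairs out of ten the difference changes by at most 0.7 kcal/mol; of 114 pairs with a lower member in electronic energy, that member is still the lower in free energy in 108, the other one in none, and the call is too close in 6; the pairs counted for the class include this pair. Given a further pair from this class, no correction is applied: the difference in electronic energy is taken over in free energy, and eight times out of ten that misses by 0.7 kcal/mol or less; in 108 of the 114 ranked pairs the lower member stays the same; for a single reaction energy the median shift is 1.2 kcal/mol: at least twice a difference's 0.4 kcal/mol; what is measured is the change of the kind of energy, not the error of the harmonic treatment. The rule, applied to this pair, misses by 0.2 kcal/mol, within the 0.7 kcal/mol allowed; in electronic energy as in free energy, the lower reaction energy belongs to the oxazol-2-yl member.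

How often such an estimate holds was counted on some computed cases of the class; for further cases it may hold less often.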